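What happens to the barrier when the isopropyl group of this bridged lactone is replaced by a dimethoxyboryl group?

Let us start with the drawing: `CC(C)[C@@H]1[C@@H](C)[C@H:3]2[C:9](=O)[O:1][C@@H:2]1[CH:6]=[CH:4]2>>O=[C:9]=[O:1].CC(C)[C@@H]1[C@@H](C)[CH:3]=[CH:4][CH:6]=[CH:2]1`. It shows a six-membered carbon ring with a lactone bridge across it. The bridge consists of C9 and O1, with C9 joined to C3 and O1 joined to C2. C9 also carries a doubly bonded oxygen. Now walk round the ring from C2. One neighbour is C6, which shares a double bond with C4, and C4 is joined to C3. The other neighbour of C2 is a ring carbon that carries the isopropyl group. The ring carbon beyond it carries a methyl group and is joined to C3. So the varied group stands on no reacting atom: it sits next to C2. The second member has the dimethoxyboryl group at that same position: `COB(OC)[C@@H]1[C@@H](C)[C@H:3]2[C:9](=O)[O:1][C@@H:2]1[CH:6]=[CH:4]2`.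

The arrow tells you what must change in both. C3-C9 and C2-O1 break, and the bridge leaves as carbon dioxide. C3-C4, C6-C2 and C9-O1 rise to double bonds, while C4-C6 drops to a single bond.

Here is how a blind forecast went. The forecaster reasoned that C2-O1 would run ahead of C3-C9. It expected positive charge to build on C2. It argued that a carbon-boron bond next to that charge should give up electron density better than the carbon-hydrogen and carbon-carbon bonds of an isopropyl group. It also thought that the boron might make a weak Lewis-acid contact with O1. The forecaster expected the dimethoxyboryl member to have the lower barrier and guessed the size of the gap.

Unless something else is named, an energy here is an electronic energy at ωB97M-V/def2-TZVP on geometries from B3LYP-D3(BJ)/def2-SVP in the gas phase, and a barrier is counted from the reactant at its lowest located minimum. On the direction of the effect, the blind forecast that the dimethoxyboryl member would have the lower barrier holds: the barrier in electronic energy above the reactant at its lowest located minimum at ωB97M-V/def2-TZVP//B3LYP-D3(BJ)/def2-SVP in the gas phase for the dimethoxyboryl member, 37.4 kcal/mol, is lower than that for the isopropyl member, 39.1 kcal/mol. The blind forecast of 1.5 kcal/mol for the gap by which the dimethoxyboryl member would lie below the other, both barriers taken in electronic energy above the reactant at its lowest located minimum at ωB97M-V/def2-TZVP//B3LYP-D3(BJ)/def2-SVP in the gas phase, came out 0.2 kcal/mol too small, which counts as a hit. In the calculation, read from one member to the other, the barrier in electronic energy above the reactant at its lowest located minimum at ωB97M-V/def2-TZVP//B3LYP-D3(BJ)/def2-SVP in the gas phase of the dimethoxyboryl member lies 1.7 kcal/mol below that of the isopropyl member.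

Now look at each transition state, and take the bonds one at a time. The bond orders are of Wiberg's kind, in the IAO basis, at B3LYP-D3(BJ)/def2-SVP. The varied group stands next to C2. The bond to ask about now is C2-O1, and then C3-C9. At the transition state of the isopropyl member, C3-C9 is less advanced than C2-O1, and at the transition state of the dimethoxyboryl member, C2-O1 is further along than C3-C9. Now set the two members next to each other: the two members are about the same in the C3-C9 distance, the C2-O1 distance, the mean share of their change in bond order that the two breaking bonds have made and the synchronicity, all at the transition state. As for the place on the path, the transition state is central in both members.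

That leaves the end of the step, with carbon dioxide and the ring apart from each other. There, the reaction energy in electronic energy between the separate, relaxed molecules of the two sides at ωB97M-V/def2-TZVP//B3LYP-D3(BJ)/def2-SVP in the gas phase for the isopropyl member, 0.2 kcal/mol, and that for the dimethoxyboryl member, -0.4 kcal/mol, are about the same. Finally, the calculation has a second pair of barriers for you to set beside the first: the barrier in electronic energy above the reactant at its lowest located minimum at B3LYP-D3(BJ)/def2-SVP in the gas phase for the dimethoxyboryl member, 30.1 kcal/mol, is lower than that for the isopropyl member, 31.8 kcal/mol.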